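The bonds to be made and broken are read from the labelled reaction `N#CC[N:1]=[N+:8]=[N-:7].CC[C:9]#[CH:2]>>CC[c:9]1[n:1](CC#N)[n:8][n:7][cH:2]1`. The step drawn here, read from left to right, is a 1,3-dipolar cycloaddition of an azide to an alkyne. Two bonds have to be made, N1-C9 and N7-C2, and none of the drawn bonds has to be broken. The azide, `N#CC[N:1]=[N+:8]=[N-:7]`, is a chain of three nitrogen atoms: N1 carries a methylene group with a cyano group on it, N8 in the middle bears a formal positive charge, and the terminal N7 bears a formal negative charge. The alkyne, `CC[C:9]#[CH:2]`, is a terminal one: C2 carries a hydrogen atom, and C9 carries an ethyl group. N1, the substituted end of the azide, bonds to C9, the substituted end of the alkyne, and the unsubstituted end N7 bonds to C2. N1-N8 drops to a single bond, and the C2-C9 triple bond to a double bond. The product, `CC[c:9]1[n:1](CC#N)[n:8][n:7][cH:2]1`, holds a new five-membered ring of C9, N1, N8, N7 and C2, with no formal charge; N1 bears the cyanomethyl group, the neighbouring C9 the ethyl group, and C2 its hydrogen atom. The two barriers are taken from the separated molecules; one level serves throughout, B3LYP-D3(BJ)/def2-SVP in the gas phase, for geometries and harmonic frequencies too; in this class two molecules meet at the saddle point. No vibration is ever at rest; what all of them keep at absolute zero is the zero-point energy, and its change enters the barrier. A correction of +0.7 kcal/mol leads from this step's barrier of 12.8 kcal/mol in electronic energy to 13.5 kcal/mol with zero-point energy. Among 177 steps of this class the correction runs from +0.5 kcal/mol to +0.9 kcal/mol in four cases of five, with +0.7 kcal/mol as its median; the step told here lies inside that range. With 0.7 kcal/mol added, the electronic barrier met the barrier with zero-point energy within 0.2 kcal/mol in at least four of five counted steps; the same serves for a further step of the class. For this step the sum is 13.5 kcal/mol, the computed barrier 13.5 kcal/mol: a gap of 0.0 kcal/mol, inside the margin.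

How often such an estimate holds was counted on some computed cases of the class; for further cases it may hold less often.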